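`CC(C)/[CH:2]=[S+:1]/[O-:4].CCO[C:8](C)=[CH2:7]`

Start with the ring of atoms in which the bonds change at the saddle point: C2, S1, O4, C7 and C8, five in all, taken from the reaction as drawn, `CC(C)/[CH:2]=[S+:1]/[O-:4].CCO[C:8](C)=[CH2:7]>>CCO[C@:8]1(C)[C@H:2](C(C)C)[S:1][O:4][CH2:7]1`. As drawn, from left to right, this step is a 1,3-dipolar cycloaddition of a sulfine (a thiocarbonyl oxide) to an alkene.

Look at the two partners. In the sulfine, C2 carries an isopropyl group and is double-bonded to S1, which has a formal plus charge, while O4 has a formal minus charge. In the alkene, C8 carries a methyl group and an ethoxy group, and C7 is the methylene end. C2-C8 and O4-C7 are the new bonds. C2-S1 drops to a single bond, and C8-C7 drops to a single bond. The product is a neutral five-membered ring, closed through S1, O4, C7, C8 and C2. The transition state has the exo shape. Endo and exo go by the alkene's methyl group here, and not by its ether group.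

The saddle point and the minima on both sides were optimised at B3LYP-D3(BJ)/def2-SVP, in the gas phase, and every other level here is a single point on those structures. As someone planning a reaction, I have two plain questions. How high is the barrier? And how far does that number differ from level to level?

Barriers are counted from the separated molecules; unless something else is named they are given in electronic energy, in the gas phase, at B3LYP-D3(BJ)/def2-SVP. The geometry's own level gives a 16.8 kcal/mol barrier in electronic energy above the separated molecules at B3LYP-D3(BJ)/def2-SVP in the gas phase. A single point on the same structures gives a 17.0 kcal/mol barrier in electronic energy above the separated molecules at PBE0-D3(BJ)/def2-SVP//B3LYP-D3(BJ)/def2-SVP in the gas phase. The next level on the list comes out with a 23.3 kcal/mol barrier in electronic energy above the separated molecules at M06-2X/6-311+G(d,p)//B3LYP-D3(BJ)/def2-SVP in the gas phase. Keeping that basis set and changing the functional, the calculation has a 26.2 kcal/mol barrier in electronic energy above the separated molecules at ωB97X-D/6-311+G(d,p)//B3LYP-D3(BJ)/def2-SVP in the gas phase. The last level brings a 30.5 kcal/mol barrier in electronic energy above the separated molecules at ωB97M-V/def2-TZVP//B3LYP-D3(BJ)/def2-SVP in the gas phase.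

Now the reaction energies, taken in the same order. The starting entry is a -36.2 kcal/mol reaction energy in electronic energy between the separate, relaxed molecules of the two sides at B3LYP-D3(BJ)/def2-SVP in the gas phase. Then comes a -42.6 kcal/mol reaction energy in electronic energy between the separate, relaxed molecules of the two sides at PBE0-D3(BJ)/def2-SVP//B3LYP-D3(BJ)/def2-SVP in the gas phase. The third entry is a -39.3 kcal/mol reaction energy in electronic energy between the separate, relaxed molecules of the two sides at M06-2X/6-311+G(d,p)//B3LYP-D3(BJ)/def2-SVP in the gas phase. The fourth is a -34.1 kcal/mol reaction energy in electronic energy between the separate, relaxed molecules of the two sides at ωB97X-D/6-311+G(d,p)//B3LYP-D3(BJ)/def2-SVP in the gas phase. The final entry is a -27.1 kcal/mol reaction energy in electronic energy between the separate, relaxed molecules of the two sides at ωB97M-V/def2-TZVP//B3LYP-D3(BJ)/def2-SVP in the gas phase.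

What does each level do to the barrier, set against the geometry's own level? Taking the levels once again in that order, in electronic energy in the gas phase, the change from B3LYP-D3(BJ)/def2-SVP to PBE0-D3(BJ)/def2-SVP//B3LYP-D3(BJ)/def2-SVP moves the barrier, counted from the separated molecules, by 0.2 kcal/mol, which counts as about the same. For the next one, in electronic energy in the gas phase, the change from B3LYP-D3(BJ)/def2-SVP to M06-2X/6-311+G(d,p)//B3LYP-D3(BJ)/def2-SVP raises the barrier, counted from the separated molecules, by 6.5 kcal/mol. Staying with that basis set, in electronic energy in the gas phase, the change from B3LYP-D3(BJ)/def2-SVP to ωB97X-D/6-311+G(d,p)//B3LYP-D3(BJ)/def2-SVP raises the barrier, counted from the separated molecules, by 9.5 kcal/mol. Finally, in electronic energy in the gas phase, the change from B3LYP-D3(BJ)/def2-SVP to ωB97M-V/def2-TZVP//B3LYP-D3(BJ)/def2-SVP raises the barrier, counted from the separated molecules, by 13.7 kcal/mol.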